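`O=[C:8]=[CH:9]F.CC(C)(C)OC[CH:5]=[O:2]`

C9-C5 forms and C8-O2 forms, C9-C8 drops to a single bond, and C5-O2 drops to a single bond. These changes involve four atoms: C8 and C9 from one molecule, C5 and O2 from the other. The whole reaction is `O=[C:8]=[CH:9]F.CC(C)(C)OC[CH:5]=[O:2]>>CC(C)(C)OC[C@H:5]1[C@@H:9](F)[C:8](=O)[O:2]1`. One molecule, `O=[C:8]=[CH:9]F`, is fluoroketene. Its C8 is the central carbon of the cumulated unit: it holds a doubly bonded oxygen on one side, is doubly bonded to C9 on the other, and bears no hydrogen. C9 is the end carbon and bears one fluorine atom and one hydrogen atom. The other molecule, `CC(C)(C)OC[CH:5]=[O:2]`, is tert-butoxyacetaldehyde. Its formyl group consists of C5, O2 and one hydrogen atom. C5 is also bonded to a methylene carbon, which carries the tert-butoxy group through its ether oxygen. One methylene carbon thus lies between that ether oxygen and C5.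

The product, `CC(C)(C)OC[C@@H:5]1[O:2][C:8](=O)[C@@H:9]1F`, is a beta-lactone with a four-membered ring. The ring runs from O2 to C5, on to C9, on to C8 and back to O2. In the product, C8 is the carbonyl carbon of the lactone and still holds the exocyclic oxygen that it had in fluoroketene. O2, the formyl oxygen of the aldehyde, is now the ring oxygen, bonded to both C5 and C8. C9 is the ring carbon next to the carbonyl carbon and still bears its fluorine and hydrogen atoms. C5 still bears its hydrogen atom and the methylene carbon with the tert-butoxy group, which stands outside the ring as a tert-butoxymethyl substituent. The fluorine atom and this substituent therefore sit on neighbouring ring carbons, and both C5 and C9 are stereocentres in the product as drawn.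

This reaction's class has a card, which rests on 30 reactions of our own computing; each is, as drawn, a [2+2] cycloaddition of a ketene with a carbonyl compound to a beta-lactone, and has a path that joins its two ends; all of them pair a monosubstituted ketene with an aliphatic aldehyde, vary in the group on the ketene's end carbon and in the group on the methylene carbon beside the formyl group, and have a halogen and a group bound through O, N, S or Se as their varied groups. The level is ωB97M-V/def2-TZVP//B3LYP-D3(BJ)/def2-SVP in the gas phase, the energies are electronic, and a barrier counts from the separated molecules. From 10.9 kcal/mol to 19.7 kcal/mol run the middle eight tenths of the card's barriers; the median of all is 16.5 kcal/mol. The card's test on itself: each member is left out in turn and given the median of the others; the mean absolute error is 3.2 kcal/mol, and 40% of the estimates lie within two kcal/mol. For this reaction the estimate, the median of the other members, is 16.7 kcal/mol. Calculated, the barrier is 10.9 kcal/mol. That lies at the lower edge of the span of the card's middle eight tenths. The estimate is 5.8 kcal/mol too high; this miss is larger than the card's mean error, 3.2 kcal/mol. At the saddle point, C9-C5: between 2.22 Å and 2.50 Å in eight of ten of the card's reactions, 2.35 Å by the card's estimate, 2.32 Å in the calculation; C8-O2: between 1.63 Å and 1.90 Å in eight of ten of the card's reactions, 1.78 Å by the card's estimate, 1.88 Å in the calculation. By how far its bonds have changed, this is an early transition state.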